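I begin with what the forecaster could see. It had the two drawn molecules, the list of bonds that change, the method and the question. It had no number from the calculation. I put myself in the same seat and read the structures.

Partner A is `N[C:6]1([NH2:8])C[CH2:3]1`, which bears H8, C3, C6 and N8, and partner B is `CC[CH:1]=[O:5]`, which bears C1 and O5. The whole step is `CC[CH:1]=[O:5].N[C:6]1([NH2:8])C[CH2:3]1>>[H]/[N:8]=[C:6](/N)C[CH2:3][CH:1](CC)[OH:5]`. The first molecule is a three-membered carbon ring, and two amino groups sit on C6. The second is an aldehyde with an ethyl group on C1. I go through the changes one at a time. C3-C1 forms. C6-C3 breaks, and that opens the small ring. N8-H8 breaks, and H8-O5 forms, so the hydrogen moves from nitrogen to oxygen. C6-N8 rises to a double bond. C1-O5 drops to a single bond. I count the reacting atoms: C3, C1, O5, H8, N8, C6. At the transition state they form a ring of six atoms.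

Now the forecast. The forecaster reasoned that all these changes would happen in one cyclic event. It thought that the nitrogen lone pair would push electron density into the breaking ring bond. It expected the opening of the small ring to ease that break. The forecaster argued that several changes would have to happen at once, and it expected the hydrogen transfer to run across a geometry that is not ideally linear. It reasoned that the attacking ring carbon would have to rehybridize. The forecaster concluded that the barrier should be set accordingly. It pictured a balanced saddle point, with the new carbon-carbon bond expected to be partly made. The ring bond should be stretched and still unbroken. The forecaster therefore guessed a central transition state.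

I turn to the geometry. The optimised saddle point shows C3-C1 measuring 2.37 Å at the transition state. On that distance, the forecast of 2.15 Å for C3-C1 came out 0.22 Å too short. Next I look at the ring bond. It starts with C6-C3 measuring 1.54 Å at the reactant end of the path, and the saddle point has C6-C3 measuring 2.13 Å at the transition state. The forecast of 1.95 Å for C6-C3 came out 0.18 Å too short. The hydrogen comes next in my list: the structure has N8-H8 measuring 1.04 Å and H8-O5 measuring 1.85 Å.

Now the height. A convention is needed here: energies are given in electronic energy at ωB97M-V/def2-TZVP//B3LYP-D3(BJ)/def2-SVP in the gas phase, unless something else is named, and a barrier is counted from the complex of the two partners. The calculation finds a barrier in electronic energy above the complex of the two partners at ωB97M-V/def2-TZVP//B3LYP-D3(BJ)/def2-SVP in the gas phase that comes to 23.3 kcal/mol. Against this number, the blind forecast of 33.0 kcal/mol for the barrier in electronic energy above the complex of the two partners at ωB97M-V/def2-TZVP//B3LYP-D3(BJ)/def2-SVP in the gas phase came out 9.7 kcal/mol too high.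

How far has each bond come at the top? One definition is needed: by bond order is meant the Wiberg bond order in the IAO basis, by charge the IAO charge, at B3LYP-D3(BJ)/def2-SVP. I take the ring bond: C6-C3 has covered 70% of the way to its product bond order at the transition state. Then the new carbon-carbon bond: C3-C1 has covered 36% of the way to its product bond order. For the hydrogen, N8-H8 has covered 10% of the way to its product bond order, and H8-O5 has covered 7% of the way to its product bond order. Over the set, the four forming and breaking bonds have made 31% of their change in bond order on average. As to where the saddle point lies on the path, the blind forecast that the transition state would be central does not hold: this is an early transition state.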